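Two bonds have to break in `C[Si](C)(C)C[C:2]1=[CH:8][CH2:1][N:3]=[N:6][C@@H:5]1C>>C[Si](C)(C)C/[C:2](=[CH:5]\C)[CH:8]=[CH2:1].[N:6]#[N:3]`: C5-N6 and C1-N3. The step drawn here, read from left to right, is a retro-Diels-Alder loss of dinitrogen from a 3,6-dihydropyridazine to a diene. The reactant is a six-membered ring of C2, C8, C1, N3, N6 and C5, in which a double bond joins N3 to N6 and another joins C2 to C8. C1 is a ring methylene bonded to N3. C5, bonded to N6, is a stereocentre carrying one hydrogen and a methyl group. C2, the ring neighbour of C5, carries a trimethylsilylmethyl group, and C8 carries one hydrogen. Neither product holds a bond between atoms that are unbonded in the reactant. N3-N6 rises to a triple bond and leaves as dinitrogen. C5-C2 and C8-C1 each rise to a double bond, and C2-C8 drops to a single bond. The resulting open-chain diene runs from C5 through C2 and C8 to C1, with C1 as its methylene end. Across C5-C2, its methyl group stands cis to the trimethylsilylmethyl group, and the stereocentre at C5 is gone. Every barrier is taken from the reactant at its lowest located minimum; every barrier here is an electronic energy at B3LYP-D3(BJ)/def2-SVP; no structure was relaxed in a solvent model: each such model acts on the gas-phase geometries as they are. This step's barrier is 10.9 kcal/mol in a conductor-like polarizable continuum model of acetonitrile and 11.1 kcal/mol in the SMD (solvation model based on density) continuum model of acetonitrile; the shift with the change of model is +0.2 kcal/mol. Taking the 345 counted steps of the class together, the shifts centre on a median of +0.7 kcal/mol, with eight of ten inside +0.5 kcal/mol to +0.9 kcal/mol; this step is one of the counted; it lies below that span. Where a further step of this class comes in, to get the barrier in the SMD model of acetonitrile, add 0.7 kcal/mol to the one in the conductor-like model of acetonitrile; the margin on that is 0.2 kcal/mol, the farthest that the span runs from its median; no error of a continuum model is in that margin, only the spread of the shift. Carried out on this step, the rule gives 10.9 kcal/mol plus 0.7 kcal/mol, that is 11.6 kcal/mol; computed in the SMD model of acetonitrile, the barrier is 11.1 kcal/mol, so that 0.5 kcal/mol lies between the two, outside the margin; without the 0.7 kcal/mol of the rule the gap is 0.2 kcal/mol, the smaller of the two: here the 0.7 kcal/mol takes the estimate further off.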